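The reactant end of the path holds two molecules, and no bond between them has started to change. The reaction as drawn is `CCOC(=O)[C:3]#[N+:2][S-:5].CCC[C:1]#[N:4]>>CCC[c:1]1[s:5][n:2][c:3](C(=O)OCC)[n:4]1`. In `CCOC(=O)[C:3]#[N+:2][S-:5]`, C3 carries the ethyl ester group and is tied by a triple bond to N2; N2 bears a formal positive charge and is bonded to S5, which bears a formal negative charge. In `CCC[C:1]#[N:4]`, C1 carries a propyl group and is tied by a triple bond to N4. The step drawn here, read from left to right, is a 1,3-dipolar cycloaddition of a nitrile sulfide to a cyano group. The product `CCC[c:1]1[n:4][c:3](C(=O)OCC)[n:2][s:5]1` contains a five-membered ring. Read round that ring, the atoms are C1, S5, N2, C3 and N4, and N4 closes back onto C1. Two bonds form: C3-N4 joins the carbon of one partner to the nitrogen of the other, and S5-C1 joins the sulfur to the carbon of the cyano group, so both partners are held in the ring. The ester group stays on C3 and the propyl group stays on C1. C3-N2 and N4-C1, the triple bonds of the two partners, both remain as ring bonds, and the formal charges on N2 and S5 are gone in the product. What remains open is the path between these structures: where its transition state lies, how high it stands, and what the two new bonds look like along the way. Energies and bonds along that path need a common footing. Here the level is B3LYP-D3(BJ)/def2-SVP in the gas phase, the energies are given in electronic energy and a barrier is counted from the complex of the two partners, unless something else is named. Also, the bond orders are of Wiberg's kind, in the IAO basis. The path has a single stage. Where does the transition state lie? The transition state comes at 29% of the stretch of the path in which the bonds change. Judged by how far the bond changes have come at the transition state, 21% on average (under 40% early, over 60% late), the transition state is early; the per cent of the stretch says where it lies on the way, which is another measure. How high does it stand? The climb comes out as a barrier of 14.9 kcal/mol above the complex of the two partners, in electronic energy at B3LYP-D3(BJ)/def2-SVP in the gas phase, next to a barrier of 16.2 kcal/mol above the complex of the two partners, in electronic energy at ωB97M-V/def2-TZVP//B3LYP-D3(BJ)/def2-SVP in the gas phase. What lengths and bond orders do C3-N4 and S5-C1 show beyond the transition state? 49% into the stretch of the path in which the bonds change, the electronic energy at B3LYP-D3(BJ)/def2-SVP in the gas phase stands at 6.5 kcal/mol above the complex of the two partners; C3-N4 is 1.67 Å long (bond order 0.74), S5-C1 is 2.58 Å long (0.44). Towards the close of the stretch, the atoms to look at are again C3 with N4 and S5 with C1. 97% into that stretch the energy stands at -32.7 kcal/mol; C3-N4 is 1.39 Å long (bond order 1.19), S5-C1 is 1.87 Å long (1.06). The path goes on beyond the point at 97% of that stretch: the energy there is still 8.4 kcal/mol above the minimum at the product end of the path. The step has a -41.1 kcal/mol reaction energy between the minima at the two ends of the path, in electronic energy at B3LYP-D3(BJ)/def2-SVP in the gas phase. With the geometries unchanged, a better level, ωB97M-V/def2-TZVP, gives this step a reaction energy of -50.3 kcal/mol.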